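A: On seeing `C([CH:6][NH2:1])n1c(ccn(CC(O)=O)c1=O)=O.C([CH:5]=[CH2:3])(=O)OC>>n1(C[C@H:6]([NH2:1])[CH2:3][CH:5]C(OC)=O)c(n(CC(O)=O)ccc1=O)=O` the forecaster thought that the lone pair on N1 would make the radical at C6 strongly nucleophilic.

B: Before the alkene, what exactly is drawn?

A: The drawing shows an addition of a carbon radical to an alkene that bears an acceptor group.

B: Which bonds does the drawing change?

A: C6-C3 forms, and C3-C5 turns into a single bond.

B: What did the forecaster make of the alkene?

A: The forecaster reasoned that the ester group would lower the acceptor orbital and put its largest coefficient on C3. It concluded that the polar match would be good. The methylene link to the ring should temper the nucleophilic character slightly, with the amino group staying the stronger influence.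

B: And the transition state?

A: The forecaster expected a clearly exothermic step, with a stronger sigma bond in place of a pi bond. It judged that some stabilisation of the radical would be lost. It reasoned that the transition state should be early, with a long forming bond. The strong polar match should push the structure somewhat earlier again.

B: How did it reach a barrier?

A: The forecaster assumed a low intrinsic barrier from separated partners. It argued that the bound partners would be held by weak contacts among the amino group, the polar ring and the ester. It reasoned that part of this binding would be lost on reorganising for attack. Some contacts could survive, and the barrier should go up a little on this account.

B: What are the numbers based on?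

A: Geometries and energies were obtained with the neural network potential OrbMol v2. For the numbers ahead, energies are gas-phase electronic energy, measured from the complex of the two partners.

B: How high is the barrier?

A: The calculation arrives at a barrier of 6.1 kcal/mol. The blind guess of 7.0 kcal/mol for the barrier was 0.9 kcal/mol too high. A single conformer and arrangement of the partners was followed, and a lower one is not ruled out.

B: And the overall energy of the step?

A: The step carries a reaction energy of -14.2 kcal/mol, from the first minimum to the last.

B: Now the geometry. What about the alkene bond?

A: The optimised structures have C3-C5 of length 1.33 Å at the path's reactant end, then C3-C5 measuring 1.37 Å at the saddle, and C3-C5 measuring 1.49 Å in the path's last minimum.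

B: And the bond from the amino nitrogen to the radical carbon?

A: Here the three structures give N1-C6 at 1.38 Å at the path's reactant end, N1-C6 measuring 1.37 Å at the transition state and N1-C6 measuring 1.45 Å at the product end of the path.

B: That leaves the new bond.

A: The product has C6-C3 at 1.55 Å at the end of the path. The saddle point shows C6-C3 measuring 2.20 Å at the saddle point. The guess of 2.32 Å for C6-C3 proved 0.12 Å too long. The potential was built to copy ωB97M-V with def2-TZVPD. The drawing leaves out a hydrogen bond from a hydrogen on nitrogen of the substrate to a carbonyl oxygen of the substrate, present at the transition state.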